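What can be trusted before any number arrives? Only the drawing: `[CH:7](=[CH2:9])CSc1n2c(ncc2cnn1)CCC.c1(F)ccc([C:8]#[N+:2][O-:6])cc1>>c1nnc(n2c1cnc2CCC)SC[C@@H:7]1[O:6][N:2]=[C:8](c2ccc(F)cc2)[CH2:9]1`. In the substrate, C7 carries one hydrogen and a methylene group that links it to sulfur, and that sulfur sits on the fused ring system. C9 is a bare methylene end. In the fluorophenyl nitrile oxide, C8 carries the fluorophenyl ring and is bonded to N2, which bears a formal positive charge, and O6 on N2 bears a formal negative charge.

The drawing shows a cycloaddition of a nitrile oxide to a terminal alkene.

The new bonds are C9-C8 and C7-O6, and C9-C7 falls to a single bond.

What should one anticipate from this alone? The forecaster had the drawings, the changing bonds, the method and the questions, but no number. The forecaster reasoned that C8 could approach the terminal C9 easily. It thought the carbon-carbon bond would be the stronger interaction. The forecaster also reasoned that the oxygen end would interact at longer range. C9-C8 was therefore expected to be ahead of C7-O6 at the transition state. For the barrier, the forecaster judged the alkene to be unactivated, with the sulfur insulated by a methylene group. It reasoned that the main cost would be bending the dipole and distorting the alkene. Orbital interaction was expected to repay part of that cost. Attraction between the two ring systems in the gas phase might trim the barrier further, the forecaster argued. OrbMol v2 (a neural network potential) supplied the energies and coordinates. The potential mimics ωB97M-V/def2-TZVPD. A small network taught on related steps at the potential's target DFT level corrected geometries and energies alike.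

So how far apart are the reacting atoms at the saddle point? The calculation finds 2.20 Å for C9-C8 and 2.28 Å for C7-O6 at the transition state. Beside these stand C9-C8 at 1.51 Å at the product end and C7-O6 at 1.45 Å at the end of the path. On the C9 side, the blind forecast of 2.25 Å for C9-C8 in the transition state lay 0.05 Å too long. The forecast of 2.42 Å for C7-O6 was 0.14 Å too long.

A distance alone does not say how much bond exists there. GFN2-xTB supplied the Wiberg bond orders and the charges. The new bonds show C9-C8 with a bond order of 0.26 in the transition state and C7-O6 with a bond order of 0.18. And the bonds of the reactants that lose order? Among them one finds C9-C7 with a bond order of 1.69 in the transition structure, C8-N2 with a bond order of 2.06 and N2-O6 with a bond order of 1.39.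

Which partner gives up charge? The substrate has given up electron density at the saddle point, and the fluorophenyl nitrile oxide has taken up electron density at the transition state.

How large is the barrier, then? The measure is gas-phase electronic energy, from the separated molecules. This step has an activation barrier of 12.6 kcal/mol. The blind guess of 11.0 kcal/mol for the barrier turned out 1.6 kcal/mol too low. A single initial conformer underlies the barrier.

One question remains: how do the two sides of the step compare? The calculation assigns it an energy change of -51.4 kcal/mol, between the isolated, relaxed molecules of the two sides.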